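`CC[C@H:5]([CH2:4]C1CC1)[O:3][C:7](SC)=[S:2]`

Notes to self, one step to reread later. C5 carries an ethyl group and O3, and its neighbour C4 carries a cyclopropyl ring and H4. O3 is bonded to C7, and C7 holds a methylthio group and a double bond to S2.

The step as drawn: `CC[C@H:5]([CH2:4]C1CC1)[O:3][C:7](SC)=[S:2]>>CC/[CH:5]=[CH:4]\C1CC1.CS[C:7](=[O:3])[SH:2]`.

As drawn, from left to right, this step is a Chugaev elimination.

Reading the two sides against each other, H4-S2 forms, while H4-C4 and C5-O3 break. C4-C5 rises to a double bond, O3-C7 rises to a double bond, and C7-S2 drops to a single bond. At the transition state the reacting atoms form a ring of six atoms.

From the structures alone, what should happen? The forecaster reasoned that the electrons would reorganize in a closed loop through a single transition state, with no intermediate. The forecaster judged that a secondary substrate with an unactivated hydrogen should give a barrier in the upper middle of the normal range. The forecaster reasoned that the polarizable H4-C4 bond would respond first to the soft sulfur S2. C5-O3 was thought to lag on the mistaken premise that conjugation with the thiocarbonyl would strengthen it; that conjugation strengthens O3-C7 instead. On the forecaster's reasoning, H4-S2 should therefore form before C5-O3 breaks. The forecaster expected a central transition state, since the ring arrangement would balance bond making against bond breaking.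

Now the computed path. The setting, unless another is named: electronic energy, B3LYP-D3(BJ)/def2-SVP, the gas phase, with a barrier measured from the minimum at the reactant end of the path. By bond order is meant the Wiberg bond order in the IAO basis, by charge the IAO charge.

As for the shape of the path, the blind forecast that the path would run in one stage holds: the path runs in one stage.

C5-O3 is the bond to watch, beside H4-S2 and H4-C4: at 51% of the stretch of the path in which the bonds change, the electronic energy at B3LYP-D3(BJ)/def2-SVP in the gas phase is 33.5 kcal/mol above the minimum at the reactant end of the path, with H4-S2 at 1.94 Å (bond order 0.21), H4-C4 at 1.17 Å (0.69), C5-O3 at 2.12 Å (0.31).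

Where does the transition state lie? The transition state comes at 58% of the stretch of the path in which the bonds change. The blind forecast that the transition state would be central holds: at the transition state the three forming and breaking bonds stand, on average, at 45% of their change in bond order; under 40% counts as early and over 60% as late, so it is central; the per cent of the stretch measures something else, the place on the way.

How high is the barrier? The calculation finds a barrier that comes to 40.3 kcal/mol in electronic energy above the minimum at the reactant end of the path at ωB97M-V/def2-TZVP//B3LYP-D3(BJ)/def2-SVP in the gas phase. Beside it stands a barrier that comes to 33.7 kcal/mol in electronic energy above the minimum at the reactant end of the path at B3LYP-D3(BJ)/def2-SVP in the gas phase. The blind forecast of 30.0 kcal/mol for the barrier in electronic energy above the minimum at the reactant end of the path at B3LYP-D3(BJ)/def2-SVP in the gas phase was 3.7 kcal/mol too low.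

Do the bonds change together or one after the other? The blind forecast that H4-S2 would change before C5-O3 along the path does not hold: along the path C5-O3 changes before H4-S2. For the two bonds in that sequence, C5-O3 has made half of its change by 40% of the stretch of the path in which the bonds change, and H4-S2 has made half of its change by 69% of that stretch. Along the path H4-C4 lags behind C5-O3.

Now turn to H4-S2 and H4-C4 once more, with C5-O3 beside them: at 98% of the stretch of the path in which the bonds change, the electronic energy at B3LYP-D3(BJ)/def2-SVP in the gas phase is 19.5 kcal/mol above the minimum at the reactant end of the path, with H4-S2 at 1.36 Å (bond order 0.90), H4-C4 at 1.98 Å (0.06), C5-O3 at 2.48 Å (0.03).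

At 98% of that stretch the path is not yet at its end: the energy there lies 8.2 kcal/mol above the minimum at the product end of the path.

The step has a reaction energy that comes to 11.3 kcal/mol in electronic energy between the minima at the two ends of the path at B3LYP-D3(BJ)/def2-SVP in the gas phase.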